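Notes to self on the loss of dihydrogen from methyloxirane. What the forecaster could see: the drawn structures, the list of bonds that change, the level and the medium. What it could not see: any number from the calculation.

The structures come before anything else. The reactant is `C1O[C@H:1]1[CH3:5]`, a three-membered ring with one oxygen, in which ring carbon C1 carries H1 and the methyl carbon C5. The whole step is `C1O[C@H:1]1[CH3:5]>>C1O[C:1]1=[CH2:5].[H][H]`. C5-H5 breaks, C1-H1 breaks, H5-H1 forms, and C5-C1 rises to a double bond. The products are `[CH2:5]=[C:1]1CO1` and `[H][H]`. The four reacting atoms C1, C5, H5 and H1 make a four-membered ring at the saddle point.

Now the forecast, kept short. The forecaster reasoned that a four-centre loss of dihydrogen from two saturated carbons should cost a great deal, since it thought both carbon-hydrogen bonds would have to break almost completely before the new bond pays anything back. The forecaster argued that the ring oxygen next to C1 would pull electron density away and stiffen the ring. It reasoned that a small ring made to hold a trigonal carbon would be an uncomfortable product, so it expected the barrier to sit above that of an ordinary alkane dehydrogenation. For the geometry, the forecaster expected C5-H5 to be clearly stretched, because it thought the methyl hydrogen would have the greater distance to cover toward H1. The forecaster expected H5-H1 to be already close to its final length, though still stretched. The forecaster concluded that a costly reaction with advanced bond making should have a late transition state.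

Next, the calculated geometry. The saddle point shows 0.98 Å for H5-H1 and 1.69 Å for C5-H5 and 1.45 Å for C1-H1 at the transition state. For reference on the two carbon-hydrogen bonds, the calculation gives C5-H5 measuring 1.10 Å in the reactant as the data set optimised it and C1-H1 measuring 1.10 Å. On the other side it gives H5-H1 measuring 0.75 Å in the products as the data set optimised them together. The vibrational analysis of the saddle point gives a single imaginary frequency of 1604i cm-1.

A word on definitions, needed for the bond orders: the bond orders are of Wiberg's kind, in the IAO basis and the charges are IAO charges, at B3LYP-D3(BJ)/def2-SVP on the data set's geometries. On how far each carbon-hydrogen bond has come: C5-H5 has made 56% of its change in bond order at the transition state, and C1-H1 has made 52% of its change in bond order. For the new bond, H5-H1 has made 44% of its change in bond order. Averaged over these bonds, the three forming and breaking bonds have made 50% of their change in bond order on average. The carbon-carbon bond is described by C5-C1 with a bond order of 1.45, and the calculation also gives a synchronicity of 0.93 at the transition state.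

The hydrogens' charges are worth a note for later. The calculation gives H5 with a charge of 0.14 e in the reactant as the data set optimised it and H1 with a charge of 0.13 e. At the saddle point it gives H5 with a charge of 0.05 e at the transition state and H1 with a charge of 0.02 e.

Then the energies. The convention for these notes: energies are given in electronic energy at B97-D3/def2-mSVP in the gas phase, unless something else is named, and a barrier is counted from the reactant as the data set optimised it. The energies at B97-D3/def2-mSVP are those of the data set of Grambow, Pattanaik and Green; the set checked that the motion of the imaginary mode fits the bonds that change and reports no path followed down from the saddle point; bond orders, charges and any energy named at B3LYP-D3(BJ)/def2-SVP are ours, on the data set's geometries. The calculation gives a barrier of 107.2 kcal/mol in electronic energy at B97-D3/def2-mSVP in the gas phase (above the reactant as the data set optimised it). Between the two sides it gives a reaction energy of 38.3 kcal/mol in electronic energy at B97-D3/def2-mSVP in the gas phase (between the two sides as the data set optimised them). For the way back it gives a reverse barrier of 69.0 kcal/mol in electronic energy at B97-D3/def2-mSVP in the gas phase (above the products as the data set optimised them together, as one complex).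

Finally the verdicts, item by item. On the height of the barrier: the blind forecast of 118.0 kcal/mol for the barrier in electronic energy at B97-D3/def2-mSVP in the gas phase (above the reactant as the data set optimised it) came out 10.8 kcal/mol too high. On the new bond between the two hydrogens: the blind forecast of 1.00 Å for H5-H1 at the transition state came out 0.02 Å too long, which counts as a hit. On the bond at the methyl carbon: the forecast of 1.48 Å for C5-H5 came out 0.21 Å too short. On the position of the saddle point: the blind forecast that the transition state would be late does not hold: this is a central transition state.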